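Here is the drawing, and a chemist with no computer gets nothing else to go on: `CC(C)[C:2]1=[C:1](C)[CH2:9]S[CH2:8]1>>CC(C)[c:2]1[c:1](C)[cH:9]s[cH:8]1.[H][H]`. The step drawn here, read from left to right, is a loss of dihydrogen from a five-membered ring (a 1,4-elimination across the ring).

The forecaster reasoned straight away that everything would happen in one move. The electrons should shift around a closed loop that would take in the double bond of the ring.

The ring itself is easy to read. Sulfur sits between C8 and C9. C8 is joined to C2, which bears the isopropyl group, and C9 is joined to C1, which bears the methyl group. C1 and C2 share the double bond. Three bonds are drawn as changing: H8-C8 and C9-H9 break, and H8-H9 forms. The ring keeps its five atoms, and the two hydrogens leave as one molecule of dihydrogen.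

The forecaster argued that two strong carbon-hydrogen bonds would be a heavy price to pay at once. The forecaster reasoned that the new bond between the hydrogens would be only partly made at the saddle point. The forecaster concluded that the climb would stay demanding in spite of the pull toward the product ring. At the saddle point each breaking bond should be clearly stretched. The two hydrogens should already be clearly bonded to each other. The forecaster concluded that bond breaking and bond making would be about equally advanced, and it expected a central transition state.

Now to the optimised structures, beginning with the two bonds that must break. The calculation starts them at H8-C8 at 1.10 Å at the reactant end of the path and C9-H9 at 1.10 Å. The saddle point has H8-C8 at 1.54 Å at the transition state. The forecast of 1.45 Å for H8-C8 proved 0.09 Å too short, which counts as a hit. Across the sulfur, the other carbon-hydrogen bond gives C9-H9 at 1.54 Å.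

Next come the two hydrogens, which have to meet. The same optimised structure has H8-H9 at 1.04 Å. The forecast of 1.02 Å for H8-H9 proved 0.02 Å too short, which counts as a hit. The finished molecule has H8-H9 at 0.76 Å at the product end of the path.

What does all this cost in energy? Unless something else is named, barriers are counted from the minimum at the reactant end of the path and given in electronic energy, in the gas phase, at ωB97M-V/def2-TZVP//B3LYP-D3(BJ)/def2-SVP. Across the whole step the calculation arrives at a reaction energy of 14.8 kcal/mol in electronic energy between the minima at the two ends of the path at ωB97M-V/def2-TZVP//B3LYP-D3(BJ)/def2-SVP in the gas phase. The climb to the saddle point comes out as a barrier of 63.3 kcal/mol in electronic energy above the minimum at the reactant end of the path at ωB97M-V/def2-TZVP//B3LYP-D3(BJ)/def2-SVP in the gas phase. The blind forecast of 47.0 kcal/mol for the barrier in electronic energy above the minimum at the reactant end of the path at ωB97M-V/def2-TZVP//B3LYP-D3(BJ)/def2-SVP in the gas phase proved 16.3 kcal/mol too low.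

That leaves the bonding at the saddle point. The bond orders are of Wiberg's kind, in the IAO basis and the charges are IAO charges, at B3LYP-D3(BJ)/def2-SVP. The two carbon-hydrogen bonds show an H8-C8 bond order of 0.45 at the transition state and a C9-H9 bond order of 0.45, and the new bond shows an H8-H9 bond order of 0.44. Bonds that are drawn as staying in place move as well, and the ring carbons show a C8-C2 bond order of 1.25, a C1-C9 bond order of 1.25 and a C2-C1 bond order of 1.55.

The charges on the two hydrogens are worth a look. The calculation begins with a charge of 0.13 e on H8 at the reactant end of the path and a charge of 0.14 e on H9. The saddle point has a charge of 0.00 e on H8 at the transition state and a charge of 0.00 e on H9.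

How far along is each bond by then? H8-C8 has made 52% of its change in bond order, and C9-H9 has made 52% of its change in bond order. At the transition state, C9-H9 and H8-C8 are about equally far along. H8-H9 has made 44% of its change in bond order at the transition state. On average the three forming and breaking bonds stand at 49% of their change in bond order, with a synchronicity of 0.95 at the transition state. The blind forecast that the transition state would be central holds: the transition state is central.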